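`CC(C)[C-:10]([N+:2]#[C:7]C)[CH:1]=[C:6](C)[CH3:8]>>CC(C)[C:10](/[N:2]=[CH:7]/C)=[CH:1]/[C:6](C)=[CH2:8]`

`C[C:7]#[N+:2][C-:10](c1ccco1)[CH:1]=[C:6](C)[CH3:8]>>C/[CH:7]=[N:2]/[C:10](c1ccco1)=[CH:1]\[C:6](C)=[CH2:8]`

The two reactions shown share their class: either one, taken from left to right as drawn, is a [1,6] shift of hydrogen from a methyl group, cis to the dipole on the far carbon of the vinyl group, to the nitrile carbon of a C-vinyl nitrile ylide, giving a 2-azatriene.

Start with what the isopropyl member and the 2-furyl member share: the same chain of reacting atoms, C7, N2, C10, C1, C6 and C8, with H8 on the methyl carbon C8. On the left-hand side of each reaction stands the nitrile ylide: C7 is triply bonded to N2, N2 carries a positive formal charge, C10 carries a negative one, and C1 and C6 are joined by a double bond. On the right-hand side stands the neutral product. The new bond is H8-C7, and H8-C8 is gone. C8-C6 rises to a double bond, C1-C10 rises to a double bond, and C6-C1 drops to a single bond. The link between C7 and N2 is a double bond on the right-hand side. The one group that differs is the substituent on C10: isopropyl in the isopropyl member, and 2-furyl in the 2-furyl member, attached through the ring carbon next to the ring oxygen. It stands on C10 on both sides, an atom whose bonds change. C7 is separated from C10 by N2, and C8 from C10 by C1 and C6.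

Reactants and products keep their gas-phase structures, and the solvent model is applied to these in a single-point calculation; reaction energies are ranked with their signs, the more negative being the lower, and not ranked at 1.0 kcal/mol or less apart; one definition serves both members: right-hand side less left-hand side, taken between the reactant and the product, each at its lowest located minimum; the reaction energies compared are electronic ones, from the single level B3LYP-D3(BJ)/def2-SVP.

For the reaction energy in the gas phase the calculation returns -21.4 kcal/mol for the isopropyl member and -20.5 kcal/mol for the 2-furyl member: a difference of 0.9 kcal/mol, too close to call.

The reaction energies in a conductor-like polarizable continuum model of toluene are -21.7 kcal/mol (the isopropyl member) and -20.6 kcal/mol (the 2-furyl member): a difference of 1.1 kcal/mol, and the isopropyl member lies lower.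

On paper, the 2-furyl member's reaction forwards and the isopropyl member's backwards add up to an exchange, whose energy is the 2-furyl member's reaction energy less the isopropyl member's.

From the gas phase to the conductor-like model of toluene, -0.3 kcal/mol is the shift of the isopropyl member's reaction energy and -0.1 kcal/mol that of the 2-furyl member's; the difference between the two changes by 0.2 kcal/mol, from +0.9 kcal/mol to +1.1 kcal/mol.

For this class the count runs over 123 pairs, which draw on 113 reactions: a pair's difference changes by a median of 0.2 kcal/mol, against 0.2 kcal/mol for a reaction energy alone, both as sizes; in eight pairs out of ten the change is 0.3 kcal/mol or less; 88 pairs can be ranked in the gas phase, and in the conductor-like model of toluene the ranking is unchanged in 82, reversed in none and lost, as too close, in 6; this pair was itself counted for the class.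

If a further pair from the class is to be judged, carry the difference in the gas phase over unchanged; eight times out of ten the difference in the conductor-like model of toluene lies within 0.3 kcal/mol of that; in 82 of the 88 ranked pairs the lower member stays the same; single reaction energies are shifted no more than differences in this class: 0.2 kcal/mol against 0.2 kcal/mol in the median; the 0.3 kcal/mol reflects how the differences scatter, not how accurate the continuum model is.

For this pair the rule is off by 0.2 kcal/mol, a miss within the 0.3 kcal/mol that covers eight pairs in ten; in the gas phase no lower member can be named, while in the conductor-like model of toluene the isopropyl member lies lower.

How often such an estimate holds was counted on some computed cases of the class; for further cases it may hold less often.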